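Question: how high is the barrier, and what does the transition state look like, when `C/C(N)=N\CO` closes to `CC1(N)NC1O` in a single step?

The forecaster could see the two drawn structures, the list of bonds that change, and the level and medium asked for; it saw no energy, no length and no bond order. The labelled reaction is `C/[C:1](N)=[N:2]\[CH2:3]O>>C[C:1]1(N)[NH:2][CH:3]1O`. In the reactant, C3 carries a hydroxyl group and H3 and is bonded to N2, which is doubly bonded to C1; C1 carries a methyl and an amino group. In the product, C1, N2 and C3 make a ring of three atoms. To get there, C3-C1 forms, N2-H3 forms, C3-H3 breaks, and C1-N2 drops to a single bond.

The forecaster pictured a shift of the hydrogen to the neighbouring nitrogen coupled with the ring closure. It reasoned that giving up the bond to hydrogen with no outside acceptor should demand a tight arrangement, and that closing the small ring across the double bond should be costly as well. The forecaster thought that the hydroxyl and amino groups would trim the cost somewhat, so it expected a very high barrier all the same. The forecaster judged that the small ring and the lost conjugation would make the product the poorer end in energy. It therefore expected a late transition state, with the ring largely closed and the hydrogen mostly transferred. For the two lengths, the forecaster expected C3-C1 to be still clearly stretched and C3-H3 to be clearly lengthened.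

Now the calculation, geometry to begin with. The reacting atoms C1, N2, C3 and H3 form a ring of four atoms at the saddle point. The optimised saddle point has C3-C1 measuring 1.61 Å at the transition state, against C3-C1 measuring 1.49 Å at the product end of the path. On this distance, the blind forecast of 2.05 Å for C3-C1 at the transition state was 0.44 Å too long. The hydrogen is found with C3-H3 measuring 1.16 Å, to be set beside C3-H3 measuring 1.11 Å at the reactant end of the path. The blind forecast of 1.40 Å for C3-H3 at the transition state was 0.24 Å too long. Its new partner is seen in N2-H3 measuring 1.46 Å.

How far have the bonds come? A word on definitions: the bond orders are of Wiberg's kind, in the IAO basis and the charges are IAO charges, at B3LYP-D3(BJ)/def2-SVP. By this count C3-C1 has made 82% of its change in bond order at the transition state, while C3-H3 has made 30% of its change in bond order and N2-H3 has made 24% of its change in bond order. Over all of them, the three forming and breaking bonds have made 45% of their change in bond order on average. As to the position of the saddle point, the blind forecast that the transition state would be late does not hold: this is a central transition state.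

The energy remains. By convention, energies are given in electronic energy at ωB97M-V/def2-TZVP//B3LYP-D3(BJ)/def2-SVP in the gas phase, unless something else is named, and a barrier is counted from the minimum at the reactant end of the path. The other functional gives a barrier of 81.9 kcal/mol in electronic energy above the minimum at the reactant end of the path at M06-2X/def2-TZVP//B3LYP-D3(BJ)/def2-SVP in the gas phase. The calculation asked for yields a barrier of 81.0 kcal/mol in electronic energy above the minimum at the reactant end of the path at ωB97M-V/def2-TZVP//B3LYP-D3(BJ)/def2-SVP in the gas phase. Concerning this height, the blind forecast of 78.0 kcal/mol for the barrier in electronic energy above the minimum at the reactant end of the path at ωB97M-V/def2-TZVP//B3LYP-D3(BJ)/def2-SVP in the gas phase was 3.0 kcal/mol too low.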